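We begin with the drawing on the board: `C(c1c2c(cccc2n([C@@H]2OC[C@@H](O)[C@H](O)[C@H]2O)c1)Cl)c1ccc(cc1)OC[C:2]#[CH:3].[N+:4](=[N:6]Cc1ccc(F)cc1)=[N-:1]>>c1c(Cc2ccc(OC[c:2]3[n:1][n:4][n:6](Cc4ccc(cc4)F)[cH:3]3)cc2)c2c(n1[C@H]1[C@@H]([C@H]([C@H](O)CO1)O)O)cccc2Cl`. On the left stands the substrate, with a terminal alkyne, C2 triple-bonded to C3, and C2 attached to a methylene that links through oxygen to an aryl ring. Beside it stands the fluorobenzyl azide, with the chain N6, N4, N1 and N6 bonded to the benzylic carbon. On the right, C3-N6 and C2-N1 are new bonds, and those atoms share one ring. The rest of the substrate, with its chlorine-bearing indole and its three hydroxyl groups, looks the same on both sides.

This is a cycloaddition of an azide to a terminal alkyne that gives the 1,4-triazole.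

Before any number, we follow a forecast. The forecaster was given the drawings, the bonds that change, the method and the questions, but no number. It reasoned that the oxymethyl group on the alkyne was only weakly withdrawing and that the benzyl group on the azide was almost neutral. The forecaster concluded that the barrier should be close to that of a simple alkyl azide with a simple alkyne. It reasoned that the main cost would be bending the azide and the alkyne away from linearity. It expected the early interaction to repay only part of that cost. It also expected a small addition to the barrier from the large substrate. That substrate should hold the azide by dispersion before reaction, and some of that hold should be lost at the transition state.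

We turn to the forming bonds in the same way. The forecaster expected both of them to be long at the transition state. It judged that N6 should carry the larger coefficient in the azide orbital that interacts with the alkyne. It reasoned that C3 was the unsubstituted carbon. It expected C3-N6 to be the shorter of the two forming bonds and C2-N1 the longer.

Now we open the calculation. The origin of energies and coordinates is the neural network potential OrbMol v2. The potential mimics ωB97M-V/def2-TZVPD. A small network trained on similar steps at the potential's target DFT level corrected both geometries and energies. Gas-phase electronic energy is meant, measured from the complex of both partners.

We take the height of the step. The calculation gives a 21.0 kcal/mol barrier. The blind forecast of 23.0 kcal/mol for the barrier lies 2.0 kcal/mol over the calculated value. Onto the whiteboard beside it goes a -73.3 kcal/mol reaction energy between the path's two minima. The start is one located arrangement of the partners, in one conformer, which need not be the lowest.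

Next we ask how far the bonds have changed. Wiberg bond orders and charges are those of GFN2-xTB. The saddle point shows C3-N6 with a bond order of 0.25 at the saddle point and C2-N1 with a bond order of 0.28. Among the bonds of the two partners, the same structure has C3-C2 with a bond order of 2.57, N6-N4 with a bond order of 1.47 and N4-N1 with a bond order of 2.05.

For scale we write down the product, which has a C3-N6 length of 1.35 Å at the end of the path and C2-N1 measuring 1.36 Å in the path's last minimum.

Beside that we set the lengths of the saddle point. The computed structure has C3-N6 of length 2.17 Å at the saddle point. The forecast of 2.13 Å for C3-N6 is 0.04 Å shorter than the calculated value. The other new bond appears as C2-N1 measuring 2.11 Å at the saddle. The forecast of 2.26 Å for C2-N1 is 0.15 Å longer than the calculated value. The guess that C3-N6 would be the shorter of the two forming bonds did not hold.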